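Both paths start from the same pair, `[CH:1]#[N+:5][NH-:2]` and `C=CC[CH:9]=[CH2:7]`, and use the same three-atom unit: C1 at one end, N5 in the middle with the plus charge, and N2 at the other end with the minus charge and a hydrogen. In the partner, the reacting double bond joins C7, a bare methylene end, to C9, which carries one hydrogen and a three-carbon side chain. That side chain has its own double bond, and it stays untouched on both paths. Either way, two new bonds form, C7-C9 drops to a single bond, and the reacting atoms form a ring of five atoms at the transition state.

The fork is a question of orientation. In `[CH:1]#[N+:5][NH-:2].C=CC[CH:9]=[CH2:7]>>C=CC[C@@H:9]1[NH:2][N:5]=[CH:1][CH2:7]1`, C1-C7 and N2-C9 form, leaving the substituted carbon on nitrogen in `C=CC[C@H]1CC=NN1`. In `[CH:1]#[N+:5][NH-:2].C=CC[CH:9]=[CH2:7]>>C=CC[C@@H:9]1[CH:1]=[N:5][NH:2][CH2:7]1`, C1-C9 and N2-C7 form, leaving the substituted carbon on carbon in `C=CC[C@@H:9]1[CH:1]=[N:5][NH:2][CH2:7]1`. Each drawn product is a ring of five atoms with a double bond between C1 and N5.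

A note for the structural part: bond orders are Wiberg bond orders in the IAO basis and charges are IAO charges, at B3LYP-D3(BJ)/def2-SVP. Three things are open. How far have the new bonds come at each saddle point? How high is each barrier above the separated molecules? Can a winner be named at all?

Start with the substituted carbon at nitrogen path, where C1 reaches for C7 and N2 reaches for C9. Its saddle point shows C1-C7 at 2.31 Å and N2-C9 at 2.46 Å at the transition state of the substituted carbon at nitrogen path. Swap the ends of the double bond, and C1 now reaches for C9 while N2 reaches for C7. The optimised structure there has C1-C9 at 2.30 Å and N2-C7 at 2.40 Å at the transition state of the substituted carbon at carbon path.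

Now the heights. Unless something else is named, an energy here is an electronic energy at ωB97M-V/def2-TZVP on geometries from B3LYP-D3(BJ)/def2-SVP in the gas phase, and a barrier is counted from the separated molecules. The barrier in electronic energy above the separated molecules at ωB97M-V/def2-TZVP//B3LYP-D3(BJ)/def2-SVP in the gas phase on the substituted carbon at nitrogen path, 8.4 kcal/mol, and that on the substituted carbon at carbon path, 9.0 kcal/mol, are about the same. On the gap itself, the barrier in electronic energy above the separated molecules at ωB97M-V/def2-TZVP//B3LYP-D3(BJ)/def2-SVP in the gas phase of the substituted carbon at carbon path and that of the substituted carbon at nitrogen path lie 0.6 kcal/mol apart, which counts as about the same. For the verdict, the substituted carbon at nitrogen path and the substituted carbon at carbon path lie too close to name a winner.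

Next, what can be said about the two transition states? Where do they sit between the starting molecules and the products? The transition state is early in both paths. How do the two new bonds compare on the substituted carbon at carbon path? C1-C9 and N2-C7 are about equally far along at the transition state of the substituted carbon at carbon path.

Then the charges, starting at the ends of the three-atom unit: the two paths are about the same in the charge on C1 and the charge on N2, all at the transition state. Now C7 and C9, which trade partners between the paths. One saddle point carries a charge of -0.30 e on C7 at the transition state of the substituted carbon at nitrogen path and a charge of -0.11 e on C9. The other carries a charge of -0.14 e on C9 at the transition state of the substituted carbon at carbon path and a charge of -0.29 e on C7.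

Past the saddle points come the two rings. The reaction energy in electronic energy between the separate, relaxed molecules of the two sides at ωB97M-V/def2-TZVP//B3LYP-D3(BJ)/def2-SVP in the gas phase on the substituted carbon at nitrogen path, -70.3 kcal/mol, is lower than that on the substituted carbon at carbon path, -67.8 kcal/mol. One last pair of barriers: the barrier in electronic energy above the separated molecules at B3LYP-D3(BJ)/def2-SVP in the gas phase on the substituted carbon at nitrogen path, 4.8 kcal/mol, and that on the substituted carbon at carbon path, 5.7 kcal/mol, are about the same.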